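Read the two starting molecules as drawn. In `[CH:1]#[N+:6][NH-:9]` the carbon C1 carries one hydrogen and is triply bonded to N6, which bears the positive formal charge; N6 is singly bonded to N9, which carries one hydrogen and the negative formal charge. In `COB(OC)/[CH:3]=[CH:2]/C` the double bond C2-C3 has a methyl group on C2 and a boron atom on C3, and that boron holds two methoxy groups.

Which bonds must change to reach `COB(OC)[C@@H:3]1[NH:9][N:6]=[CH:1][C@H:2]1C`? The bond C1-C2 forms and the bond N9-C3 forms. The bond C2-C3 drops to a single bond. The triple bond between C1 and N6 is drawn as a double bond in the product. The product as drawn is a ring of five atoms, with the methyl group and the boron group on neighbouring ring carbons and both formal charges gone.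

What does the saddle point look like? There the reacting atoms C1, N6, N9, C3 and C2 form a ring of five atoms. The saddle point and the minima on both sides were optimised at B3LYP-D3(BJ)/def2-SVP in the gas phase, and every other level named below is a single point on those structures.

Two things are open. How high is the barrier at each of the levels? And by how much does each of them differ from the level of the geometries?

A convention is needed for the energies: energies are given in electronic energy at B3LYP-D3(BJ)/def2-SVP in the gas phase, unless something else is named, and a barrier is counted from the separated molecules.

How high, then, is the climb from the two separate molecules to the five-membered saddle point? For this step, keeping the structures of the saddle point and of the minima on both sides as B3LYP-D3(BJ)/def2-SVP gave them, the barrier in electronic energy above the separated molecules in the gas phase is 1.2 kcal/mol at B3LYP-D3(BJ)/def2-SVP, 2.5 kcal/mol at M06-2X/6-31G(d), 0.7 kcal/mol at PBE0-D3(BJ)/def2-SVP and 5.1 kcal/mol at ωB97M-V/def2-TZVP.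

What does the step release once the ring has closed? At the level of the geometries the calculation finds a reaction energy of -57.3 kcal/mol in electronic energy between the separate, relaxed molecules of the two sides at B3LYP-D3(BJ)/def2-SVP in the gas phase. The next level yields a reaction energy of -66.9 kcal/mol in electronic energy between the separate, relaxed molecules of the two sides at M06-2X/6-31G(d)//B3LYP-D3(BJ)/def2-SVP in the gas phase. Then comes a reaction energy of -66.3 kcal/mol in electronic energy between the separate, relaxed molecules of the two sides at PBE0-D3(BJ)/def2-SVP//B3LYP-D3(BJ)/def2-SVP in the gas phase. The remaining single point has a reaction energy of -62.6 kcal/mol in electronic energy between the separate, relaxed molecules of the two sides at ωB97M-V/def2-TZVP//B3LYP-D3(BJ)/def2-SVP in the gas phase.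

Now the shifts of the barrier against the level of the geometries, in the same order of levels. In electronic energy in the gas phase, the change from B3LYP-D3(BJ)/def2-SVP to M06-2X/6-31G(d)//B3LYP-D3(BJ)/def2-SVP raises the barrier, counted from the separated molecules, by 1.3 kcal/mol. In electronic energy in the gas phase, the change from B3LYP-D3(BJ)/def2-SVP to PBE0-D3(BJ)/def2-SVP//B3LYP-D3(BJ)/def2-SVP moves the barrier, counted from the separated molecules, by 0.5 kcal/mol, which counts as about the same. In electronic energy in the gas phase, the change from B3LYP-D3(BJ)/def2-SVP to ωB97M-V/def2-TZVP//B3LYP-D3(BJ)/def2-SVP raises the barrier, counted from the separated molecules, by 3.9 kcal/mol.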